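The bonds to make in `Cl[C:6]#[N+:9][N-:8]c1ccccc1.c1cc([C:5]#[CH:1])co1>>Cl[c:6]1[n:9][n:8](-c2ccccc2)[cH:1][c:5]1-c1ccoc1` are C6-C5 and N8-C1, and the bonds that give up their triple character are C6-N9 and C5-C1. As drawn, from left to right, this step is a 1,3-dipolar cycloaddition of a nitrile imine to an alkyne. The nitrile imine is an open chain of three atoms, C6, N9 and N8. C6 carries a chlorine atom and has a triple bond to N9. N9 bears a formal plus charge and has a single bond to N8. N8 bears a formal minus charge and carries a phenyl group. The alkyne has two carbons, C5 and C1, joined by a triple bond. C1 is the end of the alkyne and carries one hydrogen. C5 carries a furan ring, a five-membered ring with one oxygen, attached through a ring carbon that has no bond to that oxygen. The labels pair the ends of the two molecules in one way: the chlorine-bearing C6 bonds to the furan-bearing C5, and the phenyl-bearing N8 bonds to the hydrogen-bearing C1. The product is a neutral pyrazole, a five-membered ring of C6, N9, N8, C1 and C5, with both formal charges gone. Every barrier is taken from the separated molecules; every barrier here is an electronic energy at B3LYP-D3(BJ)/def2-SVP; no structure was relaxed in a solvent model: each such model acts on the gas-phase geometries as they are. This step's barrier stands at 2.4 kcal/mol in the gas phase and at 3.3 kcal/mol in a conductor-like polarizable continuum model of toluene: a change of +0.9 kcal/mol. Taking the 341 counted steps of the class together, this change of medium moves the barrier by +1.2 kcal/mol in the median; +0.8 kcal/mol to +1.7 kcal/mol covers eight of ten steps; this step belongs to those counted and lies within that span. Should a further step of the class come up, add 1.2 kcal/mol to the value in the gas phase, and the result estimates that step's barrier in the conductor-like model of toluene; the margin that goes with the estimate is 0.5 kcal/mol (so far does the span reach from its median); that margin is on the change of medium alone. For the step at hand, 2.4 kcal/mol plus 1.2 kcal/mol gives 3.6 kcal/mol; the barrier computed in the conductor-like model of toluene is 3.3 kcal/mol, so that 0.3 kcal/mol lies between the two, inside the margin; had nothing been added, 0.9 kcal/mol would lie between the two.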